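Student: Take `CC(=O)[N-:8]/[N+:9](C)=[N:6]/C.C/[CH:7]=[CH:4]/CC#N>>CC(=O)[N:8]1[N:9](C)[N:6](C)[C@H:4](CC#N)[C@H:7]1C`: which bonds have to be made and broken here, and what do the calculations say of its barrier?

Tutor: N6-C4 forms and N8-C7 forms, and those are the two new bonds; none has to break outright, while N6-N9 drops to a single bond and C4-C7 drops to a single bond. As drawn, from left to right, this step is a 1,3-dipolar cycloaddition of an azimine to an alkene.

Let us take the two molecules in turn, starting with `C/[N:6]=[N+:9](\C)[N-:8]C(C)=O`. Its three nitrogens form a chain, running N8, N9, N6. N8 carries the formal negative charge and an acetyl group, attached through the carbonyl carbon. N9, in the middle of the chain, carries the formal positive charge and a methyl group, and it is doubly bonded to N6. N6 bears a methyl group of its own. The new bonds go to the two ends of the chain, N8 and N6, and N9 takes on no new partner.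

The other molecule, `C/[CH:7]=[CH:4]/CC#N`, is an open-chain alkene, drawn trans, with its double bond between C7 and C4. C7 bears a methyl group and a hydrogen. C4 bears a hydrogen and a cyanomethyl group, which is a methylene carrying the cyano group.

What is new in the product, `CC(=O)[N:8]1[C@H:7](C)[C@@H:4](CC#N)[N:6](C)[N:9]1C`, is a five-membered ring of three nitrogens in a row closed by two carbons, with no formal charge on N8 or N9. N8 now bears the acetyl group and C7, and N6 bears its methyl group and C4.

Barriers from the separated molecules, in electronic energy, in the gas phase, on geometries optimised at B3LYP-D3(BJ)/def2-SVP. This step's numbers are for its exo transition state. -11.8 kcal/mol: by so much this step's barrier moves from B3LYP/def2-SVP, 18.5 kcal/mol, to B3LYP-D3(BJ)/def2-SVP, 6.7 kcal/mol. Eight of ten of the 154 steps of its class computed alike show a move between -11.6 kcal/mol and -8.5 kcal/mol, with a median of -10.3 kcal/mol: this step lies under the lower end of that span. Add the class's median to a barrier at B3LYP/def2-SVP: in eight of ten or more of these steps the sum lay within 1.8 kcal/mol of the barrier at B3LYP-D3(BJ)/def2-SVP; on a next step of the class allow for as much. For this step the sum is 8.2 kcal/mol and the barrier at B3LYP-D3(BJ)/def2-SVP 6.7 kcal/mol: 1.5 kcal/mol apart, within the allowance. This step's barrier is better taken from ωB97M-V/def2-TZVP, which on the same geometries gives 14.6 kcal/mol.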